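`Br[C:7]([CH:1]=[CH2:2])=[CH2:5].c1cncc(C[CH:6]=[O:8])c1`

Bromine sits on C7, between the vinyl carbon C1 and the methylene end C5, and the aldehyde carbon C6 carries a methylene group that links it to a pyridine ring, in the reaction `Br[C:7]([CH:1]=[CH2:2])=[CH2:5].c1cncc(C[CH:6]=[O:8])c1>>Br[C:7]1=[CH:1][CH2:2][O:8][C@@H:6](Cc2cccnc2)[CH2:5]1`. Two bonds form, C5-C6 and C2-O8, and they close a six-membered ring in the product. C7-C1 rises to a double bond, while C1-C2, C5-C7 and C6-O8 each drop to a single bond. The transition state treated here is the endo one, with a ring of six reacting atoms.

The step drawn here, read from left to right, is a hetero-Diels-Alder reaction of a diene with a heterodienophile.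

The forecaster reasoned that an unactivated aldehyde would be a poor dienophile for a hydrocarbon diene. The forecaster thought that the bromine on C7 would do little to help. It expected a barrier above that of a good carbon-carbon dienophile. The forecaster argued that the strong carbon-oxygen double bond would make the energy release smaller than in an all-carbon case. It still expected the gas-phase electronic energy to favour the adduct.

Unless something else is named, an energy here is an electronic energy at ωB97M-V/def2-TZVP on geometries from B3LYP-D3(BJ)/def2-SVP in the gas phase and a barrier is counted from the separated molecules. The calculation gives a barrier of 23.7 kcal/mol at ωB97M-V/def2-TZVP//B3LYP-D3(BJ)/def2-SVP in the gas phase, in electronic energy, above the separated molecules. The blind forecast of 28.0 kcal/mol for the barrier in electronic energy above the separated molecules at ωB97M-V/def2-TZVP//B3LYP-D3(BJ)/def2-SVP in the gas phase lies 4.3 kcal/mol over the calculated value.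

The bare electronic energy is only the first kind of energy in which this saddle point can be quoted. Adding zero-point energy yields a barrier of 25.8 kcal/mol at ωB97M-V/def2-TZVP//B3LYP-D3(BJ)/def2-SVP in the gas phase, in electronic energy with zero-point energy, above the separated molecules. The enthalpy of activation is the enthalpy difference between the saddle point and the starting point, which adds thermal energy and the pressure-volume term to the zero-point-corrected electronic energy. For this quantity the count comes to a barrier of 24.9 kcal/mol at ωB97M-V/def2-TZVP//B3LYP-D3(BJ)/def2-SVP in the gas phase, in enthalpy, above the separated molecules. The next kind, free energy, brings a barrier of 39.7 kcal/mol at ωB97M-V/def2-TZVP//B3LYP-D3(BJ)/def2-SVP in the gas phase, in free energy (harmonic, 1 atm), above the separated molecules. A separate treatment of the low modes yields a barrier of 40.3 kcal/mol at ωB97M-V/def2-TZVP//B3LYP-D3(BJ)/def2-SVP in the gas phase, in free energy (low modes after Grimme, 1 atm), above the separated molecules. A change of standard state, with the harmonic treatment kept, gives a barrier of 37.8 kcal/mol at ωB97M-V/def2-TZVP//B3LYP-D3(BJ)/def2-SVP in the gas phase, in free energy (harmonic, 1 M), above the separated molecules. The low-mode treatment at that same standard state arrives at a barrier of 38.4 kcal/mol at ωB97M-V/def2-TZVP//B3LYP-D3(BJ)/def2-SVP in the gas phase, in free energy (low modes after Grimme, 1 M), above the separated molecules.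

The starting point of the count is a choice as well, and the complex of the two partners offers a second zero. From this minimum the electronic count stands at a barrier of 26.7 kcal/mol at ωB97M-V/def2-TZVP//B3LYP-D3(BJ)/def2-SVP in the gas phase, in electronic energy, above the complex of the two partners. The same zero in free energy brings a barrier of 32.5 kcal/mol at ωB97M-V/def2-TZVP//B3LYP-D3(BJ)/def2-SVP in the gas phase, in free energy (harmonic, 1 M), above the complex of the two partners. Counted from the complex of the two partners the barrier in electronic energy at B3LYP-D3(BJ)/def2-SVP in the gas phase is 4.6 kcal/mol higher than counted from the separated molecules. The depth of the complex is no sharp number here: in a double-zeta basis close partners borrow each other's basis functions, and that lowers both the complex and the transition state by a few kcal/mol against the separated molecules.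

The path ends with a -24.6 kcal/mol reaction energy at ωB97M-V/def2-TZVP//B3LYP-D3(BJ)/def2-SVP in the gas phase, in electronic energy, between the minima at the two ends of the path. The same two minima show a -23.3 kcal/mol reaction energy at B3LYP-D3(BJ)/def2-SVP in the gas phase, in electronic energy, between the minima at the two ends of the path. The separated molecules show a -30.4 kcal/mol reaction energy at ωB97M-V/def2-TZVP//B3LYP-D3(BJ)/def2-SVP in the gas phase, in electronic energy, between the separate, relaxed molecules of the two sides. The blind forecast of -21.0 kcal/mol for the reaction energy in electronic energy between the separate, relaxed molecules of the two sides at ωB97M-V/def2-TZVP//B3LYP-D3(BJ)/def2-SVP in the gas phase lies 9.4 kcal/mol over the calculated value.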